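In `c1cccc2c1sc([C@@]([OH:4])(C)c1ccccc1OC)n2.[n+:7]1([C:3](=O)C)ccc(cc1)N(C)C.CC(C(=O)[O-:9])C>>[C:3]([O:4][C@@](C)(c1sc2c(cccc2)n1)c1ccccc1OC)(=O)C.CC(C(=O)[OH:9])C.c1[n:7]ccc(N(C)C)c1`, what is C3 bonded to at the transition state: N7, O4 or both?

The step is an acyl transfer from an acyl pyridinium ion to an alcohol, with a carboxylate taking the proton.

Begin with the drawn structures. In the substrate, O4 carries H4 and stands on a carbon that also bears a methyl group, a benzene ring with a methoxy group, and a fused ring system holding nitrogen and sulfur. In the acetyl dimethylaminopyridinium, C3 carries a methyl group and a carbonyl oxygen and is bonded to N7, the ring nitrogen with the formal positive charge. The dimethylamino group stands on the ring carbon opposite N7. In the isobutyrate, O9 bears the formal negative charge. Across the arrow, O4-C3 forms and C3-N7 breaks at the acetyl carbon, and O4-H4 breaks and H4-O9 forms at the hydrogen.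

What has to be known about C3? How far apart are C3 and N7, and how far apart are C3 and O4? For the old bond, the computation finds C3-N7 at 1.46 Å at the reactant end of the path and a C3-N7 distance of 1.53 Å in the transition structure. For the new one, the saddle point shows O4-C3 measuring 2.01 Å at the saddle, beside O4-C3 at 1.37 Å in the path's last minimum.

And where is H4? The optimised structures show an O4-H4 length of 1.01 Å in the path's first minimum and an O4-H4 distance of 1.43 Å at the transition state. On the carboxylate side, H4 stands with H4-O9 at 1.06 Å in the transition structure, beside H4-O9 at 0.98 Å at the product end of the path.

Distances leave open how much bond is present, and a second measure is needed. For that measure, GFN2-xTB supplied the bond orders, of Wiberg's kind. Around C3, the saddle point carries a C3-N7 bond order of 0.82 in the transition state and an O4-C3 bond order of 0.32. Around H4, it carries an O4-H4 bond order of 0.19 and an H4-O9 bond order of 0.63.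

How high is the barrier, and where does the step come out?

The neural network potential OrbMol v2 produced the energies and structures. The potential stands in for ωB97M-V/def2-TZVPD. The electronic energies were corrected by a small network taught on similar steps at the potential's target DFT level. For the energies, the measure is gas-phase electronic energy, from the starting minimum; in that minimum the molecules lie together as one complex. The calculation yields a barrier of 9.3 kcal/mol. For the whole step, it has a -7.7 kcal/mol reaction energy, from the first minimum to the last, with the products together as one complex. Just one starting arrangement and conformer of the partners was followed. Zero-point energy is missing from the electronic energies, while a hydrogen moves in this step. At the end of this path the pyridine has left the carbon; a shallow tetrahedral adduct on the way is not ruled out at the reference level.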